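Student: What happens, bond by bond, when these two molecules react: `C[CH:6]=[N+:4]=[N-:7].C[C:8]#[C:9]c1cccnc1>>C[C@@H:6]1[N:4]=[N:7][C:9](c2cccnc2)=[C:8]1C`?

Tutor: Let us take it slowly and start at the reactant end, with the two molecules as they are drawn on the left. Every atom that matters carries a number, and those numbers are what we will follow. One molecule is `C[CH:6]=[N+:4]=[N-:7]`. Its carbon C6 carries a methyl group and one hydrogen. C6 is double-bonded to N4, and N4 is double-bonded to N7. N4 bears a formal plus charge and N7 a formal minus charge. The other molecule is `C[C:8]#[C:9]c1cccnc1`. Here C8 carries a methyl group, C9 carries a six-membered ring with one nitrogen atom in it, and a triple bond joins C8 to C9. On the left, C6 has no bond to C8, and N7 has no bond to C9.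

Now read the right side, where one molecule stands: `C[C@@H:6]1[N:4]=[N:7][C:9](c2cccnc2)=[C:8]1C`. Go round its five-membered ring atom by atom: C6 is bonded to N4, N4 to N7, N7 to C9, C9 to C8, and C8 back to C6. C6 and C8 each keep their methyl group, and C9 keeps its six-membered ring. Two new bonds form, C6-C8 and N7-C9. C6-N4 drops to a single bond. C8-C9 is drawn as a double bond on the right. N4 and N7 carry no formal charge there.

As drawn, from left to right, this step is a 1,3-dipolar cycloaddition of a diazo compound to an alkyne.

We need two conventions for the walk along the path. Here the level is B3LYP-D3(BJ)/def2-SVP in the gas phase, energies are told in electronic energy and a barrier is measured from the complex of the two partners, save where something else is named. Bond orders are Wiberg bond orders in the IAO basis.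

Look at the atoms that must join, C6 with C8 and N7 with C9. At 26% of the stretch of the path in which the bonds change, the electronic energy at B3LYP-D3(BJ)/def2-SVP in the gas phase is 18.6 kcal/mol above the complex of the two partners, with C6-C8 at 2.28 Å (bond order 0.26), N7-C9 at 2.45 Å (0.17).

Where does the transition state lie? 29% of the stretch of the path in which the bonds change lies before the transition state.

How high is the climb? The calculation gives a barrier of 18.7 kcal/mol above the complex of the two partners, in electronic energy at B3LYP-D3(BJ)/def2-SVP in the gas phase. Beside it stands a barrier of 20.7 kcal/mol above the complex of the two partners, in electronic energy at ωB97M-V/def2-TZVP//B3LYP-D3(BJ)/def2-SVP in the gas phase.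

How far have the forming bonds come at that saddle point? At the transition state the two forming bonds stand, on average, at 25% of their change in bond order; under 40% counts as early and over 60% as late, so it is early; the per cent of the stretch measures something else, the place on the way.

Do C6-C8 and N7-C9 change together or one after the other? Along the path C6-C8 changes before N7-C9. For the timing of each bond, C6-C8 has made half of its change by 41% of the stretch of the path in which the bonds change, and N7-C9 has made half of its change by 58% of that stretch. The path runs in one stage.

Now look at C6-C8 and N7-C9 once more. At 75% of the stretch of the path in which the bonds change, the electronic energy at B3LYP-D3(BJ)/def2-SVP in the gas phase is 14.1 kcal/mol below the complex of the two partners, with C6-C8 at 1.61 Å (bond order 0.92), N7-C9 at 1.94 Å (0.70).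

The path goes on beyond the point at 75% of that stretch: the energy there is still 34.8 kcal/mol above the minimum at the product end of the path. The calculation gives a -48.9 kcal/mol reaction energy between the minima at the two ends of the path, in electronic energy at B3LYP-D3(BJ)/def2-SVP in the gas phase.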